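Look at what sits on the reacting atoms in `CC(=O)[C:6]1=[CH:8][C:3](=O)[C@@H:9]1C>>CC(=O)/[C:6]([CH:8]=[C:3]=O)=[CH:9]/C`. The left side holds a four-membered ring. In it, C3 carries the carbonyl oxygen, C6 carries an acetyl group, C9 carries a methyl group and one hydrogen, and C8 carries one hydrogen.

What must change to reach the right side? C3-C9 breaks, and the ring is gone. C3-C8 rises to a double bond, which leaves C3 with two double bonds, one to C8 and one to oxygen. C6-C9 rises to a double bond, and C8-C6 drops to a single bond. The step drawn here, read from left to right, is an electrocyclic ring opening of a cyclobutenone to a vinylketene.

The saddle point and the minima on both sides were optimised at B3LYP-D3(BJ)/def2-SVP, in the gas phase. Two questions are open: how high is the saddle point above the reactant, and how far does that number differ from level to level?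

Begin at the level of the geometries. Unless something else is named, barriers are counted from the reactant at its lowest located minimum and given in electronic energy, in the gas phase, at B3LYP-D3(BJ)/def2-SVP. The calculation gives a 28.7 kcal/mol barrier above the reactant at its lowest located minimum, in electronic energy at B3LYP-D3(BJ)/def2-SVP in the gas phase. Beside that barrier stands a reaction energy that comes to -7.9 kcal/mol between the reactant and the product, each at its lowest located minimum, in electronic energy at B3LYP-D3(BJ)/def2-SVP in the gas phase.

What happens when only the basis set is exchanged? On those geometries the next level yields a 28.8 kcal/mol barrier above the reactant at its lowest located minimum, in electronic energy at B3LYP-D3(BJ)/6-31G(d)//B3LYP-D3(BJ)/def2-SVP in the gas phase. With it comes a reaction energy that comes to -6.5 kcal/mol between the reactant and the product, each at its lowest located minimum, in electronic energy at B3LYP-D3(BJ)/6-31G(d)//B3LYP-D3(BJ)/def2-SVP in the gas phase. From B3LYP-D3(BJ)/def2-SVP to B3LYP-D3(BJ)/6-31G(d)//B3LYP-D3(BJ)/def2-SVP the barrier, counted from the reactant at its lowest located minimum, moves by 0.1 kcal/mol: the two values count as about the same; both barriers are in electronic energy in the gas phase.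

What does a second functional give? On the same geometries the next level has a 31.3 kcal/mol barrier above the reactant at its lowest located minimum, in electronic energy at PBE0-D3(BJ)/def2-SVP//B3LYP-D3(BJ)/def2-SVP in the gas phase. Its companion is a reaction energy that comes to -3.5 kcal/mol between the reactant and the product, each at its lowest located minimum, in electronic energy at PBE0-D3(BJ)/def2-SVP//B3LYP-D3(BJ)/def2-SVP in the gas phase. From B3LYP-D3(BJ)/def2-SVP to PBE0-D3(BJ)/def2-SVP//B3LYP-D3(BJ)/def2-SVP the barrier, counted from the reactant at its lowest located minimum, rises by 2.6 kcal/mol; both barriers are in electronic energy in the gas phase.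

And that functional with another basis set? On those geometries the next level has a 30.1 kcal/mol barrier above the reactant at its lowest located minimum, in electronic energy at PBE0-D3(BJ)/def2-TZVP//B3LYP-D3(BJ)/def2-SVP in the gas phase. Beside it stands a reaction energy that comes to -4.9 kcal/mol between the reactant and the product, each at its lowest located minimum, in electronic energy at PBE0-D3(BJ)/def2-TZVP//B3LYP-D3(BJ)/def2-SVP in the gas phase. From B3LYP-D3(BJ)/def2-SVP to PBE0-D3(BJ)/def2-TZVP//B3LYP-D3(BJ)/def2-SVP the barrier, counted from the reactant at its lowest located minimum, rises by 1.4 kcal/mol; both barriers are in electronic energy in the gas phase.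

A third functional remains, again with two basis sets. What does it give with the first of them? On the same geometries the next level has a 33.8 kcal/mol barrier above the reactant at its lowest located minimum, in electronic energy at ωB97X-D/def2-SVP//B3LYP-D3(BJ)/def2-SVP in the gas phase. With it comes a reaction energy that comes to -2.8 kcal/mol between the reactant and the product, each at its lowest located minimum, in electronic energy at ωB97X-D/def2-SVP//B3LYP-D3(BJ)/def2-SVP in the gas phase. From B3LYP-D3(BJ)/def2-SVP to ωB97X-D/def2-SVP//B3LYP-D3(BJ)/def2-SVP the barrier, counted from the reactant at its lowest located minimum, rises by 5.1 kcal/mol; both barriers are in electronic energy in the gas phase.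

One basis set remains for that third functional. On those geometries the last level has a 33.0 kcal/mol barrier above the reactant at its lowest located minimum, in electronic energy at ωB97X-D/6-311+G(d,p)//B3LYP-D3(BJ)/def2-SVP in the gas phase. Its companion is a reaction energy that comes to -3.6 kcal/mol between the reactant and the product, each at its lowest located minimum, in electronic energy at ωB97X-D/6-311+G(d,p)//B3LYP-D3(BJ)/def2-SVP in the gas phase. From B3LYP-D3(BJ)/def2-SVP to ωB97X-D/6-311+G(d,p)//B3LYP-D3(BJ)/def2-SVP the barrier, counted from the reactant at its lowest located minimum, rises by 4.3 kcal/mol; both barriers are in electronic energy in the gas phase.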